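`C[Si:9](C)(C)[C:4](C1CC1)=[O:1]`

What does the group on C4 do to the barrier and the transition state of the step `C[Si:9](C)(C)[C:4](C1CC1)=[O:1]>>C[Si:9](C)(C)[O:1][C:4]C1CC1` and of its 3-cyanophenyl counterpart?

The single change between the two structures is that group: the cyclopropyl member starts from `C[Si:9](C)(C)[C:4](=[O:1])C1CC1`, with a cyclopropyl ring on C4, and the 3-cyanophenyl member starts from `C[Si:9](C)(C)[C:4](=[O:1])c1cccc(C#N)c1`, with a benzene ring on C4 that bears a cyano group. Everything else, the three methyl groups on Si9 and the oxygen O1, is shared. The varied group sits directly on a reacting atom. In both members Si9-C4 breaks, Si9-O1 forms and C4-O1 drops to a single bond, and the silicon ends up on O1.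

Three questions are open. Does a change on C4 shift the barrier of the step, and in which direction? Does it alter how far Si9-C4 has broken and how far Si9-O1 has formed at the transition state, or the charges on the three reacting atoms? And does it move the end point of the step?

The barrier comes at the start of the answer, and the energies need their convention: unless something else is named, an energy here is an electronic energy at ωB97M-V/def2-TZVP on geometries from B3LYP-D3(BJ)/def2-SVP in the gas phase, and a barrier is counted from the reactant at its lowest located minimum. From the 3-cyanophenyl member to the cyclopropyl member the barrier in electronic energy above the reactant at its lowest located minimum at ωB97M-V/def2-TZVP//B3LYP-D3(BJ)/def2-SVP in the gas phase goes down by 1.1 kcal/mol, from 29.5 kcal/mol to 28.4 kcal/mol.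

Next come the two transition states, each taken from the optimised structure of its member. The changed group stands on C4. The bond to ask about next is Si9-C4, then Si9-O1, then the charges on Si9, C4 and O1. For these quantities, the bond orders are of Wiberg's kind, in the IAO basis and the charges are IAO charges, at B3LYP-D3(BJ)/def2-SVP. Setting the members side by side on all five, the two members are about the same in the share of its change in bond order that Si9-O1 has made, the share of its change in bond order that Si9-C4 has made, the charge on Si9, the charge on C4 and the charge on O1, all at the transition state. Inside the cyclopropyl member, the two bonds can be set against each other: Si9-O1 is further along than Si9-C4 at the transition state of the cyclopropyl member. As to where the saddle point lies on the path of the step, the transition state is central in both members.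

The end of the step remains, the structure with silicon on O1 and the carbonyl double bond gone. For that end point, the reaction energy in electronic energy between the separate, relaxed molecules of the two sides at ωB97M-V/def2-TZVP//B3LYP-D3(BJ)/def2-SVP in the gas phase for the 3-cyanophenyl member, 21.7 kcal/mol, and that for the cyclopropyl member, 21.0 kcal/mol, are about the same. The barrier can be read once more, and the barrier in electronic energy above the reactant at its lowest located minimum at B3LYP-D3(BJ)/def2-SVP in the gas phase for the 3-cyanophenyl member, 36.2 kcal/mol, and that for the cyclopropyl member, 35.2 kcal/mol, are about the same.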